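Bonds to track in `N#CC[C:9]1(CC#N)[N:5]=[N:8][C:2]2(CCCC2)[S:4]1>>N#CC[C:9](CC#N)=[S+:4][C-:2]1CCCC1.[N:5]#[N:8]`: C9-N5 and N8-C2 break, and no pair of atoms that starts apart ends up bonded. The step drawn here, read from left to right, is a loss of dinitrogen from a 2,5-dihydro-1,3,4-thiadiazole to a reactive thiocarbonyl ylide, which goes on to a thiirane in the Barton-Kellogg olefination. Left of the arrow stands one molecule, a spiro compound: a five-membered ring of one sulfur, two nitrogens and two carbons shares one of its carbons with a cyclopentane. Right of the arrow stand two molecules, `N#CC[C:9](CC#N)=[S+:4][C-:2]1CCCC1` and `[N:5]#[N:8]`. The second of these is dinitrogen, and its two atoms are N5 and N8, neighbours in the ring, joined there by a double bond. Each of them holds one other ring bond, N5 to C9 and N8 to C2, and those are the two that break. With both gone, N5-N8 rises to a triple bond. The sulfur-containing ring is gone from the right side: the other product is open between C9 and C2, with S4 as the link. C9-S4 rises to a double bond. Formal charges appear as well, plus on S4 and minus on C2, where the left side has none, and the ylide stays neutral overall. C9 bears two cyanomethyl groups, each cyano group one methylene away from C9. C2 is the spiro carbon of the left side, so the negative end of the ylide is a ring atom of the cyclopentane. For both reaction energies the reactant side's energy is taken off the product side's: a difference between the separate, relaxed molecules of the two sides; throughout this class one molecule becomes two; energies, geometries and harmonic frequencies alike come from B3LYP-D3(BJ)/def2-SVP, gas phase. The electronic reaction energy of this step, 16.5 kcal/mol, becomes 12.3 kcal/mol with zero-point energy: the correction amounts to -4.2 kcal/mol. The correction is a change in zero-point energy, the energy that every vibration keeps even at absolute zero: one molecule ends as two, so some vibrations have turned into free motion, and the product side holds less zero-point energy. Taking every class together, over 8,900 computed steps in which one molecule becomes two, none larger than 27 non-hydrogen atoms, the median of the corrections is -3.7 kcal/mol and four in five fall between -5.0 kcal/mol and -2.4 kcal/mol; without a class to go by, the rule by the count of molecules gives the estimate: the electronic reaction energy less 3.7 kcal/mol, with a margin of 1.3 kcal/mol. In this class by itself 36 steps are counted: a median correction of -4.5 kcal/mol, with four in five from -5.0 kcal/mol to -4.2 kcal/mol; this step's own correction lies at the upper end of that range. Knowing the class sharpens the estimate: take 4.5 kcal/mol off the electronic reaction energy of a further step to reach the one with zero-point energy, margin 0.5 kcal/mol, and at least four in five of the counted corrections lie that near the median; the two margins come from how far the corrections scatter; the error of the level itself is in neither. Worked on this step, the rule by the count of molecules gives 12.8 kcal/mol; the calculation has 12.3 kcal/mol; the two lie 0.5 kcal/mol apart, inside the count's margin of 1.3 kcal/mol. The class's rule, worked likewise: 16.5 kcal/mol less 4.5 kcal/mol gives 12.0 kcal/mol, and that lies 0.3 kcal/mol from the computed 12.3 kcal/mol, inside the class's margin of 0.5 kcal/mol; here the class's rule comes nearer. This step's electronic reaction energy is better taken from ωB97M-V/def2-TZVP, which on the same geometries gives +12.3 kcal/mol.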